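Study note, groups on and next to the reacting atoms, read off the drawing: `C/[N+:2]([O-:8])=[CH:4]/c1ccccc1Cl.C[C:1]#[CH:9]>>C[N:2]1[O:8][CH:9]=[C:1](C)[C@H:4]1c1ccccc1Cl`. As drawn, from left to right, this step is a 1,3-dipolar cycloaddition of a nitrone to an alkyne. Left-hand molecule, the nitrone: N2 carries a formal plus charge, a methyl group, O8 and a double bond to C4. O8 carries the formal minus charge and is bonded only to N2. C4 carries one hydrogen and an aryl group, a benzene ring with chlorine on the ring carbon next to the one bonded to C4. Across the C4-N2 double bond, the methyl and aryl groups are drawn on opposite sides.

The partner is propyne. Its triple bond joins C1 and C9. C1 carries the methyl group and C9 the terminal hydrogen, so the two alkyne carbons are different, and the drawing assigns each one its partner: C4 pairs with C1, the methyl-bearing carbon, and O8 pairs with C9, the hydrogen-bearing carbon.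

Two bonds form in this step, C4-C1 and O8-C9. C4-N2 drops to a single bond. C1-C9 drops to a double bond. N2-O8 is drawn as a single bond on both sides of the arrow, and the product is drawn with no formal charges on N2 and O8.

New in the product is the ring of N2, O8, C9, C1 and C4, with its one double bond between C1 and C9. C4 is now a stereocentre, drawn as one enantiomer, and bears hydrogen, the aryl group, N2 and C1. C1 bears its methyl group, C9 bears its hydrogen and O8, and N2 bears its methyl group as a neutral ring nitrogen.

In this class two molecules meet at the saddle point; level, geometries and harmonic frequencies: B3LYP-D3(BJ)/def2-SVP, gas phase; both barriers count from the separated molecules. Added here is the change in zero-point energy, the energy that a molecule's vibrations keep even at absolute zero. In electronic energy 12.6 kcal/mol, with zero-point energy 13.8 kcal/mol: this reaction's correction comes to +1.2 kcal/mol. 203 reactions counted for the class: a median correction of +1.1 kcal/mol, four in five between +0.8 kcal/mol and +1.4 kcal/mol. A margin of 0.3 kcal/mol around the electronic barrier plus 1.1 kcal/mol took in at least four in five of these reactions: keep it for a further reaction. For this reaction the sum is 13.7 kcal/mol, the computed barrier 13.8 kcal/mol: a gap of 0.1 kcal/mol, inside the margin.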